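`O=[C:5]=[CH:2]Cl.C[C:1]1=[CH:8]C1`

Start from the groups: a chlorine and a hydrogen on C2 of the ketene, the oxygen on C5, a methyl group on C1 of the ring alkene and a hydrogen on C8, all in `O=[C:5]=[CH:2]Cl.C[C:1]1=[CH:8]C1>>C[C@@:1]12C[C@@H:8]1[C:5](=O)[C@H:2]2Cl`. The step drawn here, read from left to right, is a [2+2] cycloaddition of a ketene with an alkene to a cyclobutanone. Two molecules stand on the left. One is chloroketene, with C2 double-bonded to C5 and C5 double-bonded to oxygen. The other is a methyl-substituted cyclopropene, a three-membered ring with one double bond. That double bond joins C1 and C8. One molecule stands on the right, a fused bicyclic ketone: a four-membered ring and a three-membered ring share one edge. Two bonds form. C2-C1 joins the chlorine-bearing carbon to the methyl-bearing carbon, and C5-C8 joins the carbonyl carbon to the ring carbon with the hydrogen. C2-C5 drops to a single bond, and C8-C1 drops to a single bond. Chlorine and methyl now stand on neighbouring carbons, C2 and C1. The product as drawn has a defined configuration at C1, C8 and C2. In this class two molecules become one; both reaction energies are taken between the separate, relaxed molecules of the two sides, the reactant side's energy being taken off the product side's; everything here is at B3LYP-D3(BJ)/def2-SVP in the gas phase, the geometries and harmonic frequencies too; free energies are for ideal gases at 298.15 K, each species at 1 atm. In electronic energy the reaction energy is -58.9 kcal/mol, in free energy -40.6 kcal/mol: this step's correction comes to +18.3 kcal/mol. +14.9 kcal/mol is the entropy term by itself: two freely moving molecules have become one, which trades translation and rotation for vibration; zero-point energy and thermal enthalpy make up the other +3.4 kcal/mol of the correction. Whatever the class, over 22,021 computed steps in which two molecules become one, the largest with 28 non-hydrogen atoms, +18.1 kcal/mol is the median correction, and from +16.1 kcal/mol to +19.7 kcal/mol lie four in five; where no class is known, add 18.1 kcal/mol to the electronic reaction energy and keep a margin of 2.0 kcal/mol. That count is mostly of cycloadditions, though, and a whole class of any kind can lie outside its margin, often at about 15 kcal/mol. In this class by itself 85 steps are counted: a median correction of +17.1 kcal/mol, with four in five from +16.0 kcal/mol to +18.3 kcal/mol; this step's own correction lies at the upper end of that range. To estimate the reaction energy in free energy of a further step of this class, add 17.1 kcal/mol to its electronic reaction energy and allow 1.2 kcal/mol (how far that range reaches from its median); neither margin says how accurate a reaction energy is at this level: each measures the spread of the correction. The coarser rule, worked on this step, gives -40.8 kcal/mol where the calculation has -40.6 kcal/mol: 0.2 kcal/mol apart, inside the coarser rule's margin of 2.0 kcal/mol. By the class's median, -58.9 kcal/mol plus 17.1 kcal/mol, the estimate for this step is -41.8 kcal/mol: a gap of 1.2 kcal/mol to the computed -40.6 kcal/mol, inside the class's margin of 1.2 kcal/mol; on this step the rule by the count of molecules is the closer of the two.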